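`CC(C)/[CH:3]=[S+:4]/[O-:1].C[C:5]#[C:8]Br`

Two bonds have to be made here, C3-C5 and O1-C8, and in the same step C3-S4 drops to a single bond and C5-C8 drops from a triple to a double bond. Nothing leaves: every atom of the two starting materials ends up in the product.

The sulfur compound is `CC(C)/[CH:3]=[S+:4]/[O-:1]`. C3 carries one hydrogen and an isopropyl group and is double-bonded to S4, and S4 carries O1. The drawing puts a formal positive charge on S4 and a formal negative charge on O1, so C3, S4 and O1 make up a chain of three reacting atoms. As drawn, the isopropyl group stands trans to O1 across the double bond.

The other molecule is `C[C:5]#[C:8]Br`, a three-carbon alkyne with two different ends. C5 carries a methyl group and C8 carries a bromine atom, and these are the only groups on the triple bond.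

In the transition state the reacting atoms C3, S4, O1, C8 and C5 make up a ring of five atoms. The product, `CC(C)[C@@H:3]1[S:4][O:1][C:8](Br)=[C:5]1C`, has a five-membered ring that runs from C3 to S4, on to O1, to C8, to C5 and back to C3. Sulfur and oxygen stand side by side in this ring, and the drawing shows neither with a formal charge. The isopropyl group stays on C3, which also keeps its hydrogen and is a stereocentre in the product, drawn as one hand. The methyl group stays on C5, the ring atom next to C3. The bromine atom stays on C8, which is also bonded to the ring oxygen. The one double bond of the ring joins the carbon bearing the methyl group to the carbon bearing the bromine atom.

For this reaction's class there is a card, counted over 39 reactions that we computed ourselves; as drawn, each is a 1,3-dipolar cycloaddition of a sulfine (a thiocarbonyl oxide) to an alkyne, and each has a path that joins its two ends; all of them pair a thiocarbonyl S-oxide with an internal alkyne, and vary in the group trans to the oxygen on the thiocarbonyl S-oxide's hydrogen-bearing carbon and in the group on the triple bond across from the methyl group. The level is ωB97M-V/def2-TZVP//B3LYP-D3(BJ)/def2-SVP in the gas phase, the energies are electronic, and a barrier counts from the separated molecules. On the card the middle eight tenths of the barriers run from 17.9 kcal/mol to 24.1 kcal/mol, around a median of 21.2 kcal/mol. Tried on its own members, each left out in turn, the median of the others misses the calculated barrier by 2.0 kcal/mol on the mean; 49% of these estimates lie within two kcal/mol. The card's estimate for this reaction, made without it, comes to 21.2 kcal/mol. Its calculated barrier is 24.1 kcal/mol. This barrier lies at the upper edge of the span in which eight of ten of the card's barriers lie. The estimate missed by 2.9 kcal/mol, too low; that is larger than the card's mean error of 2.0 kcal/mol. At the saddle point, C3-C5 measures 2.16 Å to 2.31 Å in eight of ten of the card's reactions, 2.28 Å by the card's estimate and 2.31 Å in the calculation; O1-C8 measures 2.09 Å to 2.28 Å in eight of ten of the card's reactions, 2.20 Å by the card's estimate and 2.14 Å in the calculation. The saddle point is early, judged by how far the bond changes have come.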